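`c1cc([C:1](c2ccncc2)=[CH:4][CH2:9][N:2]=[N+:6]=[N-:7])ccn1>>c1cc([C:1](c2ccncc2)([N:7]=[N+:6]=[N-:2])[CH:4]=[CH2:9])ccn1`

`N#C[C:1](C#N)=[CH:4][CH2:9][N:2]=[N+:6]=[N-:7]>>N#C[C:1](C#N)([CH:4]=[CH2:9])[N:7]=[N+:6]=[N-:2]`

Each of the two reactions drawn here, read from left to right, is a [3,3]-sigmatropic shift of an allylic azide (Winstein rearrangement).

The single change between the two structures lies on C1: the 4-pyridyl member carries two 4-pyridyl rings on that atom, each joined through the ring carbon opposite the ring nitrogen, and the cyano member carries two cyano groups, each joined through its carbon. The rest of the drawing is common to both. Each reactant is a chain of three carbons and three nitrogens. C1 is doubly bonded to C4, which bears one hydrogen; C4 is singly bonded to the methylene carbon C9; C9 bears the azide group through N2, and the azide runs on through N6 to the terminal N7. In both members the bond N7-C1 forms and the bond N2-C9 breaks in the same step. C9-C4 rises to a double bond and C4-C1 drops to a single bond. The azide group is drawn with two double bonds on either side of the arrow, but its ends exchange roles: N7 is now the nitrogen on carbon and N2 the terminal one. The changed groups stand directly on C1, an atom that gains a bond to nitrogen and loses its double bond to C4; they are two bonds away from C9, the atom that loses its bond to nitrogen. In each product C1 bears N7 of the azide group, the two groups of its member, and C4, which forms a terminal alkene with C9.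

The geometries come from the gas phase for both media; all barriers here are electronic energies from one level, B3LYP-D3(BJ)/def2-SVP; the zero of both barriers is the reactant at its lowest located minimum; which barrier is the lower is said only for gaps over 1.0 kcal/mol. In the gas phase the calculation gives 26.6 kcal/mol for the 4-pyridyl member and 32.3 kcal/mol for the cyano member, a gap of 5.7 kcal/mol with the 4-pyridyl member as the lower. The 4-pyridyl member comes to a barrier of 26.2 kcal/mol in a conductor-like polarizable continuum model of toluene, the cyano member to one of 32.9 kcal/mol: the 4-pyridyl member has the lower barrier, by 6.7 kcal/mol. Set against the gas phase, the conductor-like model of toluene moves the 4-pyridyl member's barrier by -0.4 kcal/mol and the cyano member's by +0.6 kcal/mol; the gap, the cyano member's barrier less the 4-pyridyl member's, goes from +5.7 kcal/mol to +6.7 kcal/mol: a move of 1.0 kcal/mol. For the 106 pairs counted in this class, which 82 reactions make up, the median size of a barrier's move is 0.8 kcal/mol, that of a gap's move 0.7 kcal/mol; 1.0 kcal/mol or less is the move of eight gaps in ten; 92 of the pairs have a gap that is called in the gas phase: in the conductor-like model of toluene the order is kept in 91 of these, turned round in none and too close to call in 1; this pair is among those counted. Where a further pair of the class comes in, the gap in the conductor-like model of toluene is usually found within 1.0 kcal/mol of the gap in the gas phase; a single barrier moves further, though by less than twice as much: 0.8 kcal/mol in the median against 0.7 kcal/mol; these numbers are on the change of medium alone, not on how true the continuum model is. The gap of this pair moves by 1.0 kcal/mol, which lies within the 1.0 kcal/mol that covers eight cases of ten; the order of the two holds, with the 4-pyridyl member the lower in the gas phase as in the conductor-like model of toluene.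

How often such an estimate holds was counted on some computed cases of the class; for further cases it may hold less often.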